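`FC(F)(F)c1ccc([N:9]=[N+:3]=[N-:1])cc1.C[Se][CH:7]=[CH2:5]`

Both reactions start from the same azide, `[N-:1]=[N+:3]=[N:9]c1ccc(C(F)(F)F)cc1`, in which the aryl ring on N9 carries a trifluoromethyl group in the para position and N1 is the terminal nitrogen. Each alkene partner has a methylene end, C5, and a substituted carbon, C7. The one change stands directly on C7, an atom that takes a new bond to N1: a methylseleno group in `[CH2:5]=[CH:7][Se]C` and an allyl group in `C=CC[CH:7]=[CH2:5]`. In the first, selenium itself is bonded to C7. In the second, a methylene carbon lies between C7 and the second double bond of the chain. The new bonds are N9-C5 and N1-C7, and the drawn products `C[Se][C@@H:7]1[CH2:5][N:9](c2ccc(C(F)(F)F)cc2)[N:3]=[N:1]1` and `C=CC[C@@H:7]1[CH2:5][N:9](c2ccc(C(F)(F)F)cc2)[N:3]=[N:1]1` each hold a five-membered ring of C5, C7, N1, N3 and N9.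

From the structures, the forecaster reasoned that the azide would be somewhat electron-poor and that the barrier would depend chiefly on how well the alkene could donate electrons to it. The allyl group was thought to act as a plain alkyl substituent with a small push on the alkene. The forecaster expected a different effect from selenium: its lone pair should conjugate with the double bond and should raise the alkene's occupied orbital. The forecaster argued that large, polarizable selenium could accommodate partial charge at C7. Bending C7 was thought to be no more costly for the methylseleno alkene than for the allyl alkene. The forecaster concluded that the methylseleno member would have the lower barrier and that a definite gap would separate the two.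

What follows is electronic energy at ωB97M-V/def2-TZVP on geometries from B3LYP-D3(BJ)/def2-SVP in the gas phase wherever nothing else is named, with each barrier counted from the separated molecules. On the ordering of the two members, the blind forecast that the methylseleno member would have the lower barrier does not hold: the barrier in electronic energy above the separated molecules at ωB97M-V/def2-TZVP//B3LYP-D3(BJ)/def2-SVP in the gas phase for the allyl member, 18.5 kcal/mol, is lower than that for the methylseleno member, 21.0 kcal/mol. The blind forecast of 2.0 kcal/mol for the gap by which the methylseleno member would lie below the other, both barriers taken in electronic energy above the separated molecules at ωB97M-V/def2-TZVP//B3LYP-D3(BJ)/def2-SVP in the gas phase, came out 4.5 kcal/mol too large. From one member to the other, the barrier in electronic energy above the separated molecules at ωB97M-V/def2-TZVP//B3LYP-D3(BJ)/def2-SVP in the gas phase of the methylseleno member lies 2.5 kcal/mol above that of the allyl member. The barrier in electronic energy above the separated molecules at B3LYP-D3(BJ)/def2-SVP in the gas phase for the methylseleno member, 14.7 kcal/mol, is higher than that for the allyl member, 11.7 kcal/mol.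

In each transition state the reacting atoms form a ring of five atoms. The bond orders are of Wiberg's kind, in the IAO basis, at B3LYP-D3(BJ)/def2-SVP. The transition state is early in both members. The changed group stands on C7, and the bond to ask about next is N1-C7. The two members are about the same in the N1-C7 distance, the share of its change in bond order that N9-C5 has made and the share of its change in bond order that N1-C7 has made, all at the transition state. The other new bond joins the methylene end C5 to N9. N9-C5 at the transition state of the allyl member, 2.18 Å, is longer than that bond at the transition state of the methylseleno member, 2.12 Å. Inside the methylseleno member, N1-C7 at the transition state of the methylseleno member, 2.17 Å, is longer than N9-C5, 2.12 Å. Inside the allyl member, N1-C7 at the transition state of the allyl member, 2.14 Å, is shorter than N9-C5, 2.18 Å. At the end of the step, the reaction energy in electronic energy between the separate, relaxed molecules of the two sides at ωB97M-V/def2-TZVP//B3LYP-D3(BJ)/def2-SVP in the gas phase for the methylseleno member, -30.7 kcal/mol, is higher than that for the allyl member, -34.0 kcal/mol.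

How does the N9-C5 distance at the transition state go with the barrier here?

In this pair the lower barrier in electronic energy above the separated molecules at ωB97M-V/def2-TZVP//B3LYP-D3(BJ)/def2-SVP in the gas phase goes with the longer N9-C5 distance at the transition state.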